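What is the barrier of the step `C[S@@:9](=O)[O:4][CH2:5][C:8](c1ccco1)=[CH2:3]>>C[S:9](=O)([CH2:3][C:8](c1ccco1)=[CH2:5])=[O:4]`, where does it stand among the steps of its class, and what does that give for a next step of the class? In the reactant `[CH2:3]=[C:8]([CH2:5][O:4][S@@:9](C)=O)c1ccco1`, S9 is drawn as a stereocentre and carries a methyl group, a doubly bonded oxygen and O4. O4 joins S9 to the methylene carbon C5, and C5 is attached to C8. C8 bears a furan ring, linked through the ring carbon next to the furan oxygen, and a double bond to the terminal methylene carbon C3. The step drawn here, read from left to right, is a [2,3] rearrangement of an allyl sulfinate to an allyl sulfone. The new bond C3-S9 forms at the terminal carbon of the alkene, and C5-O4 breaks. C3-C8 drops to a single bond, and C8-C5 rises to a double bond. O4-S9 rises to a double bond. At the saddle point the reacting atoms form a ring of five atoms. In the product `[CH2:5]=[C:8]([CH2:3][S:9](C)(=O)=[O:4])c1ccco1`, S9 bears two doubly bonded oxygens, the methyl group and C3, and C5 is a terminal methylene carbon on C8. Electronic energies in the gas phase, barriers from the reactant at its lowest located minimum; both levels on geometries from B3LYP-D3(BJ)/def2-SVP. This step's barrier is 40.7 kcal/mol at M06-2X/def2-TZVP and 38.9 kcal/mol at ωB97M-V/def2-TZVP: it moves by -1.8 kcal/mol. Of its class 98 steps are computed alike: for them that move has a median of -1.5 kcal/mol, and eight of ten lie between -1.9 kcal/mol and -1.1 kcal/mol: this step lies inside that span. For a next step of this class computed alike, add the class's median to its barrier at M06-2X/def2-TZVP and allow 0.4 kcal/mol either way for the barrier at ωB97M-V/def2-TZVP: the sum lay that near in eight of ten or more of the steps counted. This step's own barriers, 40.7 kcal/mol at M06-2X/def2-TZVP and 38.9 kcal/mol at ωB97M-V/def2-TZVP, differ by 1.8 kcal/mol; the sum comes to 39.2 kcal/mol with the median, 0.3 kcal/mol away: within the allowance. This step is itself among the 98 steps counted.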